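In `F[C:8](=[CH2:4])[CH:1]=[O:6]` a fluorine atom sits on C8, the inner carbon of a chain that runs from the methylene end C4 through C8 and the aldehyde carbon C1 to the carbonyl oxygen O6. Its partner `C1C[CH:3]=[CH:9]O1` is a ring of five atoms whose double bond joins C3 and C9; C9 is bonded directly to the ring oxygen, while C3 carries a ring methylene group. The product `F[C:8]1=[CH:1][O:6][C@H:3]2CCO[C@H:9]2[CH2:4]1` tells which atoms meet. C4-C9 forms between the methylene end and the oxygen-bearing carbon, and O6-C3 forms between the carbonyl oxygen and the other alkene carbon. In the drawn structures C4-C8 drops to a single bond, C1-O6 drops to a single bond, C9-C3 drops to a single bond, and C8-C1 rises to a double bond, so that the fluorine ends on an alkene carbon of the new ring. At the saddle point the reacting atoms form a ring of six atoms, and the approach is exo. How high does this saddle point lie above the two molecules, how does the product side compare, and how does each number depend on the level named with it? The saddle point and the minima on both sides were optimised once. For the energies, the level is B3LYP-D3(BJ)/def2-SVP in the gas phase and the energies are given in electronic energy, unless something else is named; a barrier is counted from the separated molecules. For the climb to the saddle point the optimised structures yield a barrier of 19.1 kcal/mol in electronic energy above the separated molecules at B3LYP-D3(BJ)/def2-SVP in the gas phase, and ring closure comes with a reaction energy of -29.6 kcal/mol in electronic energy between the separate, relaxed molecules of the two sides at B3LYP-D3(BJ)/def2-SVP in the gas phase. Every other level is a single point on these structures. The next level keeps the basis set, and the calculation finds a barrier of 17.6 kcal/mol in electronic energy above the separated molecules at PBE0-D3(BJ)/def2-SVP//B3LYP-D3(BJ)/def2-SVP in the gas phase. As for the shift, set against B3LYP-D3(BJ)/def2-SVP, PBE0-D3(BJ)/def2-SVP//B3LYP-D3(BJ)/def2-SVP lowers the barrier, counted from the separated molecules, by 1.5 kcal/mol, both in electronic energy in the gas phase. The product side appears with a reaction energy of -37.7 kcal/mol in electronic energy between the separate, relaxed molecules of the two sides at PBE0-D3(BJ)/def2-SVP//B3LYP-D3(BJ)/def2-SVP in the gas phase. The following level yields a barrier of 20.3 kcal/mol in electronic energy above the separated molecules at PBE0-D3(BJ)/def2-TZVP//B3LYP-D3(BJ)/def2-SVP in the gas phase. Here, set against B3LYP-D3(BJ)/def2-SVP, PBE0-D3(BJ)/def2-TZVP//B3LYP-D3(BJ)/def2-SVP raises the barrier, counted from the separated molecules, by 1.2 kcal/mol, both in electronic energy in the gas phase. It comes with a reaction energy of -32.7 kcal/mol in electronic energy between the separate, relaxed molecules of the two sides at PBE0-D3(BJ)/def2-TZVP//B3LYP-D3(BJ)/def2-SVP in the gas phase. The remaining level returns a barrier of 26.0 kcal/mol in electronic energy above the separated molecules at M06-2X/def2-TZVP//B3LYP-D3(BJ)/def2-SVP in the gas phase and a reaction energy of -30.2 kcal/mol in electronic energy between the separate, relaxed molecules of the two sides at M06-2X/def2-TZVP//B3LYP-D3(BJ)/def2-SVP in the gas phase. Set against B3LYP-D3(BJ)/def2-SVP, M06-2X/def2-TZVP//B3LYP-D3(BJ)/def2-SVP raises the barrier, counted from the separated molecules, by 6.9 kcal/mol, both in electronic energy in the gas phase.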